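`O=[C:3]1[CH:4]=[C:5](F)[C@@H:6]1F`

The bonds to sort out are C3-C6, C3-C4, C4-C5 and C5-C6, all in `O=[C:3]1[CH:4]=[C:5](F)[C@@H:6]1F>>O=[C:3]=[CH:4]/[C:5](F)=[CH:6]/F`. As drawn, from left to right, this step is an electrocyclic ring opening of a cyclobutenone to a vinylketene.

The starting material `O=[C:3]1[CH:4]=[C:5](F)[C@@H:6]1F` is a four-membered carbon ring, with C3, C4, C5 and C6 going round it and the link between C6 and C3 closing it. C3 is the ketone carbon: it carries the oxygen outside the ring and stands between C4 and C6. C4 bears one hydrogen and is joined to C5 by the ring double bond. C5 carries a fluorine. C6 is the saturated ring carbon, a stereocentre as drawn, with one hydrogen and the second fluorine. Both fluorines therefore stand on reacting atoms, on neighbouring ring carbons.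

One bond breaks: C3-C6. Nothing has to be made between atoms that were unbonded. Every other change is a change of order along the same chain of carbons. C3-C4 rises to a double bond. C5-C6 rises to a double bond. C4-C5 drops to a single bond. The oxygen, the hydrogens and both fluorines stay on the atoms that carried them.

The product `O=[C:3]=[CH:4]/[C:5](F)=[CH:6]/F` is an open chain. C3 now bears the oxygen and a double bond to C4, the ketene end. C6 has lost its stereocentre and now stands in a double bond, with its fluorine trans to C4 as drawn.

Counted from the reactant at its lowest located minimum: electronic energies, gas phase, geometries from B3LYP-D3(BJ)/def2-SVP throughout. At M06-2X/def2-TZVP this step's barrier is 23.6 kcal/mol, at ωB97M-V/def2-TZVP 24.2 kcal/mol: a move by +0.6 kcal/mol. The 578 steps of its class computed alike show +0.8 kcal/mol in the median for that change, eight of ten between +0.4 kcal/mol and +1.2 kcal/mol: this step lies inside that span. What to allow for on a next step of this class computed alike: 0.4 kcal/mol around the barrier at M06-2X/def2-TZVP with the class's median added, as in eight of ten or more of these steps. Held against this step: the sum, 24.4 kcal/mol, lies 0.2 kcal/mol from the barrier at ωB97M-V/def2-TZVP, 24.2 kcal/mol: inside the allowance.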